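`C(OCn1c(nc(c(c1)F)NC(c1ccc(cc1)-[c:1]1[n:5][n:10][c:2](C)[n:3][n:4]1)=O)=O)(CO)CO.[CH2:6]=[CH:9]OC`

C1-C6 and C2-C9 are the bonds that have to be made in this step: `C(OCn1c(nc(c(c1)F)NC(c1ccc(cc1)-[c:1]1[n:5][n:10][c:2](C)[n:3][n:4]1)=O)=O)(CO)CO.[CH2:6]=[CH:9]OC>>[C@@H:9]1([CH2:6][C@@:1]2(c3ccc(cc3)C(=O)Nc3nc(=O)n(cc3F)COC(CO)CO)[N:5]=[N:10][C@@:2]1([N:3]=[N:4]2)C)OC`. Nothing has to be broken outright, for no two atoms bonded on the left are parted on the right. C6-C9 falls to a single bond; N4-C1, C1-N5, C2-N3 and C2-N10 drop to single bonds; N3-N4 and N5-N10 rise to double bonds. Read left to right, the step is a cycloaddition of an alkene to a tetrazine, as far as the bicycle that still holds nitrogen.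

What sits on the reacting atoms? The six-membered ring of the substrate holds two carbons and four nitrogens. C1 bears a benzene ring, C2 a methyl group and C9 a methoxy group, while C6 is a bare methylene end. Each new bond therefore joins two differently substituted atoms. Are the two bonds alike at the transition state, or is one of them shorter? OrbMol v2 (a neural network potential) produced both geometries and energies. The potential was built to copy ωB97M-V with def2-TZVPD. A small network trained on related steps at the potential's target DFT level corrected geometries and energies alike.

C1-C6 in the transition structure, 2.00 Å, is shorter than C2-C9, 2.21 Å. For comparison, the new bonds show a C1-C6 separation of 1.55 Å in the path's last minimum and C2-C9 at 1.56 Å at the path's end.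

Lengths leave open how much bonding is present at the saddle point, and each bond in the ring has to be asked about too. For this, GFN2-xTB supplied charges and Wiberg bond orders. The forming bonds show C1-C6 with a bond order of 0.41 in the transition structure and C2-C9 with a bond order of 0.25. Between the alkene carbons stands C6-C9 with a bond order of 1.43. The nitrogen-nitrogen bonds of the ring show N3-N4 with a bond order of 1.56 and N5-N10 with a bond order of 1.54. Around C1 stand N4-C1 with a bond order of 1.17 and C1-N5 with a bond order of 1.19. Around C2 stand C2-N3 with a bond order of 1.24 and C2-N10 with a bond order of 1.25.

Does charge shift between the two partners, and in which direction? The methyl vinyl ether has given up electron density at the saddle point, and the substrate has taken up electron density at the transition state.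

What remains to be known is the energy. Here barriers count from the isolated molecules, as gas-phase electronic energy. How high is the saddle point? This step has a 15.6 kcal/mol barrier. And what is the balance between the two sides? The calculation puts it at a reaction energy that comes to -16.8 kcal/mol between the isolated, relaxed molecules of the two sides. The path was traced from a single starting conformer.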